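`C[C:6]1=[CH:3][CH:9]=[C:8](c2ccccc2)[CH2:2][S:10](=O)(=O)[CH2:1]1`

Which bonds have to be broken and made at C1, C2 and S10, and along the carbon framework, in `C[C:6]1=[CH:3][CH:9]=[C:8](c2ccccc2)[CH2:2][S:10](=O)(=O)[CH2:1]1>>C[C:6](/[CH:3]=[CH:9]\[C:8](c1ccccc1)=[CH2:2])=[CH2:1].O=[S:10]=O`? As drawn, from left to right, this step is a cheletropic loss of sulfur dioxide from a 2,7-dihydrothiepine 1,1-dioxide to a hexa-1,3,5-triene whose middle double bond is cis along the chain. C2-S10 breaks and C1-S10 breaks, which leaves S10 with no bond to carbon. No bond forms between atoms that are apart in the reactant. C6-C1 rises to a double bond, C2-C8 rises to a double bond, and C9-C3 rises to a double bond. C3-C6 drops to a single bond, and C8-C9 drops to a single bond.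

The reactant `C[C:6]1=[CH:3][CH:9]=[C:8](c2ccccc2)[CH2:2][S:10](=O)(=O)[CH2:1]1` is a seven-membered ring of six carbons and one sulfur. Its sulfur, S10, carries two doubly bonded oxygens and stands between C1 and C2, each of which carries two hydrogens. C1 is joined to C6, which bears a methyl group and is doubly bonded to C3. C3 is singly bonded to C9, and each of these two carbons carries one hydrogen. C9 is doubly bonded to C8, which bears a phenyl group and is joined to C2. The methyl-bearing carbon thus stands next to C1, and the phenyl-bearing carbon next to C2.

The product side holds two separate molecules. One is the open hydrocarbon chain `[CH2:1]=[C:6](C)/[CH:3]=[CH:9]\[C:8](=[CH2:2])c1ccccc1`, six carbons long in the order C1, C6, C3, C9, C8, C2, with C1 and C2 as its methylene ends. The other is sulfur dioxide, `O=[S:10]=O`, made up of S10 and its two oxygens.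

A reaction energy is the difference between the separate, relaxed molecules of the two sides; the geometries come from B3LYP-D3(BJ)/def2-SVP and stay the same at both levels; electronic energies in the gas phase are used throughout. From B3LYP-D3(BJ)/def2-SVP to ωB97M-V/def2-TZVP this step's reaction energy goes from 22.9 kcal/mol to 28.3 kcal/mol; that is a shift of +5.4 kcal/mol. Over 137 counted steps of this class, the same change of level shifts the reaction energy by +7.2 kcal/mol in the median, by +5.3 kcal/mol to +8.6 kcal/mol in eight of ten; this step is among those counted and lies inside that span. For a further step in this class, add 7.2 kcal/mol to its reaction energy at B3LYP-D3(BJ)/def2-SVP to estimate the one at ωB97M-V/def2-TZVP, allowing 1.9 kcal/mol (how far that span reaches from its median); it is the shift's spread that the margin measures: how near either level comes to the true value is another matter. Applied to this step, the rule turns 22.9 kcal/mol into 30.1 kcal/mol (plus 7.2 kcal/mol); the calculation at ωB97M-V/def2-TZVP has 28.3 kcal/mol; the two values lie 1.8 kcal/mol apart, inside the margin.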